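The bonds to name are labelled in this drawing: `C[N:8]1[C:6](=[O:1])[C:3](=O)[C:7](Cl)=[C:4]1c1ccc([N+](=O)[O-])cc1>>C/[N:8]=[C:4](\c1ccc([N+](=O)[O-])cc1)[C:7](Cl)=[C:3]=O.[C-:6]#[O+:1]`. The step drawn here, read from left to right, is a loss of carbon monoxide from a pyrrole-2,3-dione to an imidoylketene. Two bonds have to break, N8-C6 and C6-C3, and nothing in the drawing joins two atoms that were unbonded in the reactant. The reactant is a five-membered ring of N8, C6, C3, C7 and C4. N8 is an amide nitrogen: it carries a methyl group and is joined to the carbonyl carbon C6 and to C4. C6 bears O1 as its carbonyl oxygen, and its neighbour C3 bears a ketone oxygen. C7 carries a chlorine atom and is double-bonded to C4, and C4 carries a phenyl ring with a nitro group at its para position. Once N8-C6 and C6-C3 are broken, O1 is the sole partner of C6, and this pair leaves as carbon monoxide, drawn with a triple bond between C6 and O1, a negative charge on C6 and a positive charge on O1. The four ring atoms that remain make an open chain running N8, C4, C7, C3. N8-C4 rises to a double bond, which gives the imine end of the chain. C7-C4 drops to a single bond. C3-C7 rises to a double bond, and C3 then has double bonds to both C7 and its oxygen. No structure was relaxed in a solvent model: each such model acts on the gas-phase geometries as they are; the zero of every barrier is the reactant at its lowest located minimum; barriers are told in electronic energy, at B3LYP-D3(BJ)/def2-SVP. This step's barrier is 54.9 kcal/mol in a conductor-like polarizable continuum model of acetonitrile and 57.0 kcal/mol in the SMD (solvation model based on density) continuum model of acetonitrile, and the shift is +2.1 kcal/mol. With 245 steps of this class counted, this change of model moves the barrier by +1.6 kcal/mol in the median; +1.3 kcal/mol to +1.9 kcal/mol covers eight of ten steps; this step is one of the counted; it lies above that span. When a further step of the class is taken up, the barrier in the SMD model of acetonitrile is estimated as the one in the conductor-like model of acetonitrile plus 1.6 kcal/mol, in most cases within 0.3 kcal/mol, the farthest that the span runs from its median; what the margin covers is the shift's spread among the counted steps, not a model's error. Carried out on this step, the rule gives 54.9 kcal/mol plus 1.6 kcal/mol, that is 56.5 kcal/mol; in the SMD model of acetonitrile the calculation finds 57.0 kcal/mol; the two lie 0.5 kcal/mol apart, outside the margin; with nothing added the gap would be 2.1 kcal/mol.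

How often such an estimate holds was counted on some computed cases of the class; for further cases it may hold less often.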